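`C[C@H]1[N:5]([CH2:8][CH2:2]C)[CH2:6]1`

The bonds to be made and broken, C2-H6 on one side and C2-C8 and C6-H6 on the other, are read from the labelled reaction `C[C@H]1[N:5]([CH2:8][CH2:2]C)[CH2:6]1>>C[C@H]1[N+:5]([CH2-:8])=[CH:6]1.C[CH3:2]`. What changes in this step is this: a carbon-hydrogen bond forms, a carbon-carbon bond breaks, a carbon-hydrogen bond breaks and a carbon-nitrogen single bond becomes a double bond; the class of this step holds steps that start from one molecule, taken from two public data sets and computed anew, that share one pattern of such changes with it. Of a structure only the changing bonds, and which of them have an atom in common, decide on membership; 10 non-hydrogen atoms is the largest member's size. The reactant, `C[CH2:2][CH2:8][N:5]1[CH2:6][C@H]1C`, is an aziridine: a ring of three atoms, N5, C6 and a carbon that bears a methyl group and is a stereocentre. N5 carries a propyl chain, attached through the methylene C8; the next methylene, C2, bears the terminal methyl group. C6 is the ring methylene, and H6 is one of its two hydrogens. C2 and C6 are linked through C8 and N5. C2-H6 forms and C2-C8 breaks, and C2 leaves with its methyl group and H6 as ethane, `C[CH3:2]`. C6-H6 breaks, and N5-C6 rises to a double bond. New in the other product, `[CH2-:8][N+:5]1=[CH:6][C@H]1C`, is the double bond in the ring: N5 bears a formal positive charge, C6 one hydrogen, and C8, a methylene end on N5, a formal negative charge. At the saddle point the reacting atoms C2, C8, N5, C6 and H6 form a ring of five atoms. The two barriers are taken from the minimum at the reactant end of the path; one level serves throughout, B3LYP-D3(BJ)/def2-SVP in the gas phase, for geometries and harmonic frequencies too; in this class one molecule passes through the saddle point. The zero-point energy is the vibrational energy left at absolute zero; the saddle point's share less the starting point's is added to the electronic barrier. With zero-point energy the barrier of this step reads 81.0 kcal/mol, in electronic energy 87.5 kcal/mol: they differ by the correction, -6.5 kcal/mol. Over 69 counted steps of the class: a median correction of -5.8 kcal/mol, -6.5 kcal/mol to -4.4 kcal/mol for four in five; this step's correction lies at the lower end of that range. The rule to carry over: electronic barrier less 5.8 kcal/mol gives the barrier with zero-point energy, within 1.4 kcal/mol for at least four in five counted steps. On this step the rule predicts 81.7 kcal/mol, the calculation finds 81.0 kcal/mol, 0.7 kcal/mol away, inside the margin. With the geometries unchanged, a better level, ωB97M-V/def2-TZVP, gives this step an electronic barrier of 96.9 kcal/mol.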